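We have one position to work with here: the carbon of the benzene ring para to the tetrazole, where twelve groups are tried: 3-chlorophenyl, 2-fluorophenyl, cyclopropyl, methoxymethyl, ethoxy, difluoromethyl, isopropoxy, 4-bromophenyl, 4-chlorophenyl, cyclobutyl, 3-fluorophenyl and phenyl. Let us draw one member in full, the phenyl one, with numbers on the reacting atoms: `C[n:9]1[n:7][n:2][c:3](-c2ccc(-c3ccccc3)cc2)[n:5]1>>C[N-:9][N+:5]#[C:3]c1ccc(-c2ccccc2)cc1.[N:7]#[N:2]`. The tetrazole ring has five atoms, four nitrogens and one carbon. In every member the methyl group sits on N9 and the benzene ring sits on C3.

Now we read the change off the drawing. Two bonds break in each member, C3-N2 and N9-N7. N7 and N2 depart as dinitrogen, joined by a triple bond. What remains is an open chain: N9 keeps its methyl group and carries a formal negative charge, N5 carries a formal positive charge, and a triple bond joins N5 to C3, with the benzene ring still on C3.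

Where does the variation sit relative to all this? It sits on the opposite side of the benzene ring from C3, and none of the varied atoms is a labelled one. Let us sort the groups as drawn. Six are phenyl rings: phenyl itself, then rings with one halogen, fluorine in 2-fluorophenyl and 3-fluorophenyl, chlorine in 3-chlorophenyl and 4-chlorophenyl, bromine in 4-bromophenyl. A typical drawing is `Cn1nnc(-c2ccc(-c3ccccc3F)cc2)n1`. Two are saturated carbon rings: cyclopropyl, `Cn1nnc(-c2ccc(C3CC3)cc2)n1`, and cyclobutyl, `Cn1nnc(-c2ccc(C3CCC3)cc2)n1`. Two reach the benzene ring through oxygen: ethoxy, `CCOc1ccc(-c2nnn(C)n2)cc1`, and isopropoxy, `CC(C)Oc1ccc(-c2nnn(C)n2)cc1`. The remaining two reach it through a single carbon that bears oxygen or fluorine: methoxymethyl, `COCc1ccc(-c2nnn(C)n2)cc1`, and difluoromethyl, `Cn1nnc(-c2ccc(C(F)F)cc2)n1`.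

Our questions, then: how high does the barrier stand for each group, and what else moves from member to member?

We fix our convention for the energies: barriers are counted from the minimum at the reactant end of the path; unless something else is named they are given in electronic energy, in the gas phase, at ωB97M-V/def2-TZVP//B3LYP-D3(BJ)/def2-SVP. Let us put pairs side by side on the board. We begin with two of the halogen rings, where the barrier in electronic energy above the minimum at the reactant end of the path at ωB97M-V/def2-TZVP//B3LYP-D3(BJ)/def2-SVP in the gas phase for the 3-chlorophenyl member, 52.1 kcal/mol, and that for the 2-fluorophenyl member, 51.8 kcal/mol, are about the same. Next come one small ring and the ether chain: the barrier in electronic energy above the minimum at the reactant end of the path at ωB97M-V/def2-TZVP//B3LYP-D3(BJ)/def2-SVP in the gas phase for the cyclopropyl member, 51.5 kcal/mol, and that for the methoxymethyl member, 51.7 kcal/mol, are about the same. Then we write down the two rings with a halogen at the para carbon, and the barrier in electronic energy above the minimum at the reactant end of the path at ωB97M-V/def2-TZVP//B3LYP-D3(BJ)/def2-SVP in the gas phase for the 4-bromophenyl member, 52.0 kcal/mol, and that for the 4-chlorophenyl member, 52.0 kcal/mol, are about the same. The other small ring stands beside the remaining fluorine ring: the barrier in electronic energy above the minimum at the reactant end of the path at ωB97M-V/def2-TZVP//B3LYP-D3(BJ)/def2-SVP in the gas phase for the cyclobutyl member, 51.6 kcal/mol, and that for the 3-fluorophenyl member, 52.0 kcal/mol, are about the same. For phenyl we write down a barrier for the phenyl member of 51.8 kcal/mol in electronic energy above the minimum at the reactant end of the path at ωB97M-V/def2-TZVP//B3LYP-D3(BJ)/def2-SVP in the gas phase. The first of the oxygen groups comes with a barrier for the ethoxy member of 51.3 kcal/mol in electronic energy above the minimum at the reactant end of the path at ωB97M-V/def2-TZVP//B3LYP-D3(BJ)/def2-SVP in the gas phase. The second oxygen group goes opposite the fluorinated carbon, and here the barrier in electronic energy above the minimum at the reactant end of the path at ωB97M-V/def2-TZVP//B3LYP-D3(BJ)/def2-SVP in the gas phase for the isopropoxy member, 51.2 kcal/mol, is lower than that for the difluoromethyl member, 52.3 kcal/mol. Across all twelve groups the calculation spans a range of 1.1 kcal/mol between the lowest and the highest value of the barrier in electronic energy above the minimum at the reactant end of the path at ωB97M-V/def2-TZVP//B3LYP-D3(BJ)/def2-SVP in the gas phase in the series. Beside it we note a range of 0.4 kcal/mol between the lowest and the highest value of the barrier in electronic energy above the minimum at the reactant end of the path at B3LYP-D3(BJ)/def2-SVP in the gas phase in the series.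

Now we take one quantity at a time. The path ends at the open chain and dinitrogen, and we can ask how much energy separates the two ends for each group. In rising order of the reaction energy in electronic energy between the minima at the two ends of the path at ωB97M-V/def2-TZVP//B3LYP-D3(BJ)/def2-SVP in the gas phase: the isopropoxy member, 26.3 kcal/mol, and the ethoxy member, 26.4 kcal/mol, and the cyclobutyl member, 26.6 kcal/mol, and the cyclopropyl member, 26.6 kcal/mol, and the methoxymethyl member, 26.8 kcal/mol, and the phenyl member, 26.9 kcal/mol, and the 2-fluorophenyl member, 27.0 kcal/mol, and the 3-fluorophenyl member, 27.2 kcal/mol, and the 4-bromophenyl member, 27.2 kcal/mol, and the 4-chlorophenyl member, 27.2 kcal/mol, about the same; the 3-chlorophenyl member, 28.5 kcal/mol, and the difluoromethyl member, 28.5 kcal/mol, about the same.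

Next we turn to the transition state, and first we fix our terms: by bond order is meant the Wiberg bond order in the IAO basis, by charge the IAO charge, at B3LYP-D3(BJ)/def2-SVP. The transition state is late in all twelve members. How far has each breaking bond come, group by group? Take isopropoxy, where C3-N2 stands at 63% of its change in bond order at the transition state of the isopropoxy member, and N9-N7 stands at 73% of its change in bond order. Turning to difluoromethyl, C3-N2 stands at 63% of its change in bond order at the transition state of the difluoromethyl member, and N9-N7 stands at 76% of its change in bond order. For phenyl, C3-N2 stands at 63% of its change in bond order at the transition state of the phenyl member, and N9-N7 stands at 75% of its change in bond order.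

What about the distance between the two atoms of the bond that opens on the far side of the ring from the benzene carbon? For the two oxygen groups the optimised structures show an N9-N7 distance of 2.12 Å at the transition state of the ethoxy member and an N9-N7 distance of 2.12 Å at the transition state of the isopropoxy member. The two small rings show an N9-N7 distance of 2.14 Å at the transition state of the cyclopropyl member and an N9-N7 distance of 2.14 Å at the transition state of the cyclobutyl member. Among the phenyl rings we pick out an N9-N7 distance of 2.15 Å at the transition state of the phenyl member and an N9-N7 distance of 2.16 Å at the transition state of the 3-chlorophenyl member. The fluorinated carbon group has an N9-N7 distance of 2.18 Å at the transition state of the difluoromethyl member.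

Then the leaving nitrogens: what charge does N2 carry at the transition state in three of our groups? The calculation has N2 with a charge of -0.08 e at the transition state of the isopropoxy member, then N2 with a charge of -0.07 e at the transition state of the phenyl member, then N2 with a charge of -0.06 e at the transition state of the difluoromethyl member.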